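Let us draw the two partners with their labels, `O=[C:4]=[CH2:6]` and `CS[C:1]#[C:9]C`, and look at what sits on each reacting atom. In the first molecule C4 carries the oxygen through a double bond and is joined by a second double bond to C6. C6 is a methylene end with two hydrogens. In the second molecule a triple bond joins C1 and C9. C1 carries the methylthio group, with sulfur right on the reacting carbon, and C9 carries a methyl group. Two new bonds must form, and the two ends of the triple bond can meet C4 and C6 in two ways.

Here is one way: `O=[C:4]=[CH2:6].CS[C:1]#[C:9]C>>CS[C:1]1=[C:9](C)[CH2:6][C:4]1=O`. C6-C9 forms and C4-C1 forms, and the ring closes to `CSC1=C(C)CC1=O`. The carbon bearing sulfur meets the carbonyl carbon here, and we call this the heavier-group carbon to carbonyl carbon path. Here is the other way: `O=[C:4]=[CH2:6].CS[C:1]#[C:9]C>>CS[C:1]1=[C:9](C)[C:4](=O)[CH2:6]1`. C6-C1 forms and C4-C9 forms, and the ring closes to `CS[C:1]1=[C:9](C)[C:4](=O)[CH2:6]1`. This is the lighter-group carbon to carbonyl carbon path, with the methyl-bearing carbon on C4. Both drawn products hold a four-membered ring with a carbonyl group on it. In each, C1-C9 stands as a double bond where the alkyne has a triple one, and C6-C4 stands as a single bond where the starting molecule has a double one.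

What would one expect from the drawings alone? The forecaster reasoned that the carbon-oxygen bond would pull density away from C4 and make it the electrophilic site. It reasoned that the sulfur lone pair would push into the triple bond and leave C9 as the electron-rich end. The forecaster thought that developing positive charge would sit on C1 where sulfur could stabilise it. It argued that joining C1 to C4 would place that charge on C9 with only a methyl group to help. The forecaster expected that the lighter-group carbon to carbonyl carbon path would have the lower barrier. The forecaster judged that the sulfur group would be a strong enough director to open a clear gap between the two barriers.

For the energies we agree on one convention: unless something else is named, an energy here is an electronic energy at ωB97M-V/def2-TZVP on geometries from B3LYP-D3(BJ)/def2-SVP in the gas phase, and a barrier is counted from the separated molecules. The blind forecast that the lighter-group carbon to carbonyl carbon path would have the lower barrier holds: the barrier in electronic energy above the separated molecules at ωB97M-V/def2-TZVP//B3LYP-D3(BJ)/def2-SVP in the gas phase on the lighter-group carbon to carbonyl carbon path, 23.3 kcal/mol, is lower than that on the heavier-group carbon to carbonyl carbon path, 26.0 kcal/mol. On the gap itself, the blind forecast of 6.0 kcal/mol for the gap by which the lighter-group carbon to carbonyl carbon path would lie below the other, both barriers taken in electronic energy above the separated molecules at ωB97M-V/def2-TZVP//B3LYP-D3(BJ)/def2-SVP in the gas phase, came out 3.3 kcal/mol too large.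

Now we walk each path to its saddle point. We need one measure for the changing bonds there: bond orders are Wiberg bond orders in the IAO basis, at B3LYP-D3(BJ)/def2-SVP. We begin with the path that joins C1 to C4. C4-C1 stands at 62% of its change in bond order at the transition state of the heavier-group carbon to carbonyl carbon path, and C6-C9 stands at 25% of its change in bond order. Now we take the path that joins C9 to C4. C4-C9 stands at 76% of its change in bond order at the transition state of the lighter-group carbon to carbonyl carbon path, and C6-C1 stands at 26% of its change in bond order.

With both saddle points on the board, we set the two heights side by side. The lighter-group carbon to carbonyl carbon path is favoured over the heavier-group carbon to carbonyl carbon path, of the paths computed, and the barrier in electronic energy above the separated molecules at ωB97M-V/def2-TZVP//B3LYP-D3(BJ)/def2-SVP in the gas phase of the heavier-group carbon to carbonyl carbon path lies 2.7 kcal/mol above that of the lighter-group carbon to carbonyl carbon path.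

How do the two saddle points differ in their bonds? The mean share of their change in bond order that the two forming bonds have made at the transition state of the heavier-group carbon to carbonyl carbon path, 44%, is smaller than that at the transition state of the lighter-group carbon to carbonyl carbon path, 51%. Within each pair of forming bonds, C4-C1 is further along than C6-C9 at the transition state of the heavier-group carbon to carbonyl carbon path, and at the transition state of the lighter-group carbon to carbonyl carbon path, C6-C1 is less advanced than C4-C9. How evenly does each pair move? The synchronicity at the transition state of the lighter-group carbon to carbonyl carbon path, 0.51, is smaller than that at the transition state of the heavier-group carbon to carbonyl carbon path, 0.57. Where does each saddle point sit along its path? The transition state is central in both paths.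

Now we look at the two drawn rings against the separated partners. The reaction energy in electronic energy between the separate, relaxed molecules of the two sides at ωB97M-V/def2-TZVP//B3LYP-D3(BJ)/def2-SVP in the gas phase on the lighter-group carbon to carbonyl carbon path, -42.4 kcal/mol, is lower than that on the heavier-group carbon to carbonyl carbon path, -41.2 kcal/mol. Last we turn to the level that supplied the geometries. The barrier in electronic energy above the separated molecules at B3LYP-D3(BJ)/def2-SVP in the gas phase on the heavier-group carbon to carbonyl carbon path, 19.1 kcal/mol, is higher than that on the lighter-group carbon to carbonyl carbon path, 14.7 kcal/mol.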